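Here is the drawing I start from: `COC[C:1]1=[CH:6][N:5](C(=O)OC)[CH2:4]1>>COC[C:1](/[CH:6]=[N:5]/C(=O)OC)=[CH2:4]`. The reactant is a four-membered ring made of C1, C6, N5 and C4. N5 carries a methoxycarbonyl group, and that group sits right on one end of the bond that matters here. C1 carries a methoxymethyl group, C6 has one hydrogen, and C4 is a plain methylene. The ring's double bond lies between C1 and C6, and N5 is joined to both C6 and C4.

As drawn, from left to right, this step is a ring opening of N-acyl-2-azetines to N-acyl-1-azadienes.

On the right-hand side the ring is gone. The product is an open chain with a methylene end on C4, and the methoxymethyl and methoxycarbonyl groups stay where they were drawn. One bond breaks, N5-C4, and no new connection is made between atoms that were apart. The rest of the change is a shift of the double bonds. N5-C6 rises to a double bond. C1-C4 rises to a double bond. C6-C1 drops to a single bond.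

That leaves practical questions. How far has N5-C4 stretched at the top of the climb? Do the double bonds shift while that bond is breaking, or does the shift come in a separate stretch of the path? Which end of the breaking bond picks up electrons?

Bond orders are Wiberg bond orders in the IAO basis and charges are IAO charges, at B3LYP-D3(BJ)/def2-SVP. For the bond that has to go, the calculation has N5-C4 at 1.48 Å at the reactant end of the path, and then N5-C4 at 2.05 Å at the transition state. In bond order the same structure has N5-C4 with a bond order of 0.54, and N5-C4 has made 48% of its change in bond order. The shifting double bonds show up as N5-C6 with a bond order of 1.37, C1-C4 with a bond order of 1.28 and C6-C1 with a bond order of 1.49. Along the path the bonds change in one stage. And where does this structure lie between the two ends? The saddle point is central.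

Now the two atoms of the breaking bond. N5 is computed with -0.18 e on N5 at the reactant end of the path, and then -0.28 e on N5 at the transition state. Its partner C4 has -0.13 e on C4 at the reactant end of the path, and then -0.11 e on C4 at the transition state.

What a chemist planning to use this step wants next is the height of the climb and where it ends. Unless something else is named, barriers are counted from the reactant at its lowest located minimum and given in electronic energy with zero-point energy, in the gas phase, at ωB97M-V/def2-TZVP//B3LYP-D3(BJ)/def2-SVP. For this opening the calculation gives a barrier of 34.1 kcal/mol above the reactant at its lowest located minimum, in electronic energy with zero-point energy at ωB97M-V/def2-TZVP//B3LYP-D3(BJ)/def2-SVP in the gas phase. The step ends with a reaction energy of -13.4 kcal/mol between the reactant and the product, each at its lowest located minimum, in electronic energy with zero-point energy at ωB97M-V/def2-TZVP//B3LYP-D3(BJ)/def2-SVP in the gas phase.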